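Which bonds have to be made and broken in `CCOc1cccc([C:2]2=[CH:6][C:10](=[O:9])[C:3](=[O:7])[O:8]2)c1>>CCOc1cccc([C:2]([CH:6]=[C:10]=[O:9])=[O:8])c1.[C-:3]#[O+:7]`? O8-C3 and C3-C10 break, and the list of bonds to make stays empty. As drawn, from left to right, this step is a loss of carbon monoxide from a furan-2,3-dione to an alpha-oxoketene.

Start with the reactant, `CCOc1cccc([C:2]2=[CH:6][C:10](=[O:9])[C:3](=[O:7])[O:8]2)c1`. Its five-membered ring runs C2, C6, C10, C3, O8 and back to C2, and O8 is its one ring oxygen. You have a double bond between C2 and C6, and C6 carries one hydrogen. C10 and C3 are bonded to each other, and each is a carbonyl carbon, C10 with O9 and C3 with O7. Both breaking bonds end at C3. What sits on C2? A benzene ring, with an ethoxy group meta to its link to C2.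

Where does C3 end up? It leaves with O7 as `[C-:3]#[O+:7]`, drawn with a formal minus on C3 and a formal plus on O7. C3-O7, double in the ring, is triple there. And what becomes of the rest? You now have `CCOc1cccc([C:2](=[O:8])[CH:6]=[C:10]=[O:9])c1`, an open chain of O8, C2, C6, C10 and O9. O8-C2 rises to a double bond, and C2 is a ketone carbon bearing the benzene ring. C6-C2 drops to a single bond. C10-C6 rises to a double bond, and C10 has two neighbours, C6 and O9, with a double bond to each.

Barriers are told in electronic energy, at B3LYP-D3(BJ)/def2-SVP; every barrier is taken from the reactant at its lowest located minimum; the geometries are those optimised in the gas phase, and a solvent model enters by single-point energies on them. In a conductor-like polarizable continuum model of acetonitrile this step's barrier is 33.1 kcal/mol; in the SMD (solvation model based on density) continuum model of acetonitrile it is 34.3 kcal/mol; the shift with the change of model is +1.2 kcal/mol. With 368 steps of this class counted, the same change of model shifts the barrier by +1.2 kcal/mol in the median, and by +0.9 kcal/mol to +1.5 kcal/mol in eight of ten; this step is one of the counted; it lies within that span. For a further step that belongs to this class, the class's rule gives that step's barrier in the SMD model of acetonitrile as the one in the conductor-like model of acetonitrile plus 1.2 kcal/mol, plus or minus 0.3 kcal/mol (so far does the span reach from its median); the margin speaks of the shift alone and leaves open whether either model is right. For the step at hand, 33.1 kcal/mol plus 1.2 kcal/mol gives 34.3 kcal/mol, the very value computed in the SMD model of acetonitrile, to the tenth; had nothing been added, 1.2 kcal/mol would lie between the two.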